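Study notes on one step: `c1[n:8]c2n(nc(C)c2C(=O)N[C@@H](c2ccc(cc2)OC)CC)cc1.[CH2:7]([Br:6])C=C>>[CH2:7]([n+:8]1c2n(ccc1)nc(c2C(=O)N[C@@H](c1ccc(OC)cc1)CC)C)C=C.[Br-:6]`.

On seeing these structures, the forecaster thought of two neutral molecules turning into a cation and a bromide anion, and it reasoned that this separation of charge would be costly. The forecaster expected a late transition state, with the carbon-bromine bond strongly stretched and the new bond to N8 well formed. The forecaster argued that the vinyl group beside C7 would lower the barrier through overlap with a nearly planar C7 centre. It also thought bromide a fairly good leaving group. Against these, the forecaster judged N8 a weaker nucleophile than an ordinary pyridine nitrogen. It reasoned that the second ring nitrogen, the fused framework and the carboxamide group would reduce the basicity of N8. The forecaster pictured the amide hydrogen turned toward N8, and it expected some cost from disturbing that contact on attack. The forecaster assumed that the large, polarisable substrate would stabilise the charge-separated transition state and offset part of this cost. It reasoned that the amide and ring hydrogens might attract the departing bromide. It also argued that attractive contact between the partners would lower a barrier counted from separated molecules. The forecaster concluded with one figure for the barrier and one length each for N8-C7 and C7-Br6.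

Now the drawn structures again. C7 is the methylene carbon of the allyl bromide, bonded to Br6 and to the vinyl group. N8 belongs to the six-membered ring of the fused substrate.

The drawing shows a displacement of halide from an alkyl halide by a pyridine-type nitrogen.

Energies and geometries were produced by the neural network potential OrbMol v2.

The zero is the isolated molecules, with gas-phase electronic energy, if nothing else is said.

How high is the step? The climb comes out as a 33.0 kcal/mol barrier. The blind guess of 18.0 kcal/mol for the barrier ended up 15.0 kcal/mol too low. A single initial conformer stands behind the barrier.

Next, the saddle point itself. The three reacting atoms show an angle N8-C7-Br6 of 160° at the transition state.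

Charges and Wiberg bond orders were computed with GFN2-xTB.

The substrate has given up charge at the saddle point, and the allyl bromide has taken up charge at the transition state. The two changing bonds appear as N8-C7 with a bond order of 0.44 in the transition structure and C7-Br6 with a bond order of 0.34.

Now the lengths, one bond at a time. N8-C7 forms. The product shows N8-C7 of length 1.49 Å at the product end of the path. The optimised saddle point has N8-C7 of length 1.90 Å in the transition state. The guess of 2.02 Å for N8-C7 came out 0.12 Å too long.

C7-Br6 breaks. The reactant side has C7-Br6 at 1.96 Å at the path's reactant end. The saddle point shows C7-Br6 of length 2.70 Å in the transition structure. The forecast of 2.50 Å for C7-Br6 came out 0.20 Å too short. The potential was trained to match ωB97M-V with def2-TZVPD.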